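`C[C:7](C)=[S+:9][O-:2].c1coc([C:8]#[CH:3])n1`

Let us look at the board before we touch a number. C7 carries two methyl groups and a double bond to S9. S9 bears a positive charge, and O2 on S9 bears the negative one. On the other molecule, C3 holds only its hydrogen, while C8 carries the oxazole ring. We write the reaction as `C[C:7](C)=[S+:9][O-:2].c1coc([C:8]#[CH:3])n1>>C[C:7]1(C)[S:9][O:2][C:8](c2ncco2)=[CH:3]1`.

As drawn, from left to right, this step is a 1,3-dipolar cycloaddition of a sulfine (a thiocarbonyl oxide) to an alkyne.

Now we can read off what has to change. The new bonds are C7-C3 and O2-C8, and the product holds a five-membered ring of C7, S9, O2, C8 and C3. C7-S9 drops to a single bond. C3-C8, triple in the alkyne, is double in the product.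

How high should the climb be? The forecaster reasoned that the two methyl groups on C7 would raise the barrier at the forming C7-C3 bond. The forecaster judged the sulfine a poorly activated dipole, and it expected a barrier above those of the most reactive dipoles.

And how far down should the product lie? The forecaster reasoned that two new single bonds in place of two pi bonds should release a lot of energy. It reasoned that the sulfine would lose its delocalization, and that the sulfur-oxygen single bond of the ring would be weak. The forecaster concluded that the reaction should be clearly exothermic but not extreme.

Before any energy goes on the board, a word on our convention: unless something else is named, an energy here is an electronic energy at ωB97M-V/def2-TZVP on geometries from B3LYP-D3(BJ)/def2-SVP in the gas phase, and a barrier is counted from the separated molecules. For the climb itself, the calculation gives a 23.3 kcal/mol barrier in electronic energy above the separated molecules at ωB97M-V/def2-TZVP//B3LYP-D3(BJ)/def2-SVP in the gas phase. The blind forecast of 21.0 kcal/mol for the barrier in electronic energy above the separated molecules at ωB97M-V/def2-TZVP//B3LYP-D3(BJ)/def2-SVP in the gas phase lies 2.3 kcal/mol under the calculated value.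

Now we walk through the other kinds of energy. Zero-point energy is the vibrational energy that a molecule keeps even in its lowest vibrational state. Counting that term, we have a 24.0 kcal/mol barrier in electronic energy with zero-point energy above the separated molecules at ωB97M-V/def2-TZVP//B3LYP-D3(BJ)/def2-SVP in the gas phase. Enthalpy is next, and the board now shows a 23.6 kcal/mol barrier in enthalpy above the separated molecules at ωB97M-V/def2-TZVP//B3LYP-D3(BJ)/def2-SVP in the gas phase. Then comes free energy, where we write down a 36.3 kcal/mol barrier in free energy (harmonic, 1 atm) above the separated molecules at ωB97M-V/def2-TZVP//B3LYP-D3(BJ)/def2-SVP in the gas phase. Going from electronic energy to free energy (harmonic, 1 atm) at B3LYP-D3(BJ)/def2-SVP in the gas phase raises the barrier, counted from the separated molecules, by 13.1 kcal/mol. Low modes treated after Grimme leave us with a 37.4 kcal/mol barrier in free energy (low modes after Grimme, 1 atm) above the separated molecules at ωB97M-V/def2-TZVP//B3LYP-D3(BJ)/def2-SVP in the gas phase.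

The standard state is the last choice we have on the board. The harmonic treatment in that other standard state comes to a 34.5 kcal/mol barrier in free energy (harmonic, 1 M) above the separated molecules at ωB97M-V/def2-TZVP//B3LYP-D3(BJ)/def2-SVP in the gas phase. With the low modes after Grimme again, we reach a 35.5 kcal/mol barrier in free energy (low modes after Grimme, 1 M) above the separated molecules at ωB97M-V/def2-TZVP//B3LYP-D3(BJ)/def2-SVP in the gas phase.

Now to where the step leads. The path ends with a -44.5 kcal/mol reaction energy in electronic energy between the minima at the two ends of the path at ωB97M-V/def2-TZVP//B3LYP-D3(BJ)/def2-SVP in the gas phase. The same path carries a -51.9 kcal/mol reaction energy in electronic energy between the minima at the two ends of the path at B3LYP-D3(BJ)/def2-SVP in the gas phase. The separate molecules give a -50.3 kcal/mol reaction energy in electronic energy between the separate, relaxed molecules of the two sides at ωB97M-V/def2-TZVP//B3LYP-D3(BJ)/def2-SVP in the gas phase. The blind forecast of -33.0 kcal/mol for the reaction energy in electronic energy between the separate, relaxed molecules of the two sides at ωB97M-V/def2-TZVP//B3LYP-D3(BJ)/def2-SVP in the gas phase lies 17.3 kcal/mol over the calculated value.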